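Student: When people quote the barrier of a reaction like this one, which number do they mean?

Tutor: Let's look at the two molecules before we talk about any number. In `C[N+:6](=[CH2:2])[N-:5]C(=O)C(F)(F)F`, N6 carries a methyl group and a formal positive charge, and it is double-bonded to the methylene carbon C2. Next to it, N5 carries a formal negative charge and a trifluoroacetyl group. In `COC(OC)[C:3]#[CH:8]`, the triple bond joins C8, which bears a hydrogen, to C3, which bears a carbon with two methoxy groups. The step as drawn is `C[N+:6](=[CH2:2])[N-:5]C(=O)C(F)(F)F.COC(OC)[C:3]#[CH:8]>>COC(OC)[C:3]1=[CH:8][CH2:2][N:6](C)[N:5]1C(=O)C(F)(F)F`. As drawn, from left to right, this step is a 1,3-dipolar cycloaddition of an azomethine imine to an alkyne. C2-C8 forms and N5-C3 forms, while C2-N6 drops to a single bond and C3-C8 drops to a double bond. The product holds a five-membered ring.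

This one saddle point can be quoted as several different numbers, all of them correct. So let's put the open questions plainly. How high is the barrier on one stated footing? How far does that number move when the level of theory changes? And how far does it move once a solvent model enters?

We need that footing stated: unless something else is named, an energy here is an electronic energy at ωB97M-V/def2-TZVP on geometries from B3LYP-D3(BJ)/def2-SVP in the gas phase and a barrier is counted from the separated molecules. On this footing, the step has a barrier of 10.1 kcal/mol at ωB97M-V/def2-TZVP//B3LYP-D3(BJ)/def2-SVP in the gas phase, in electronic energy, above the separated molecules.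

Now keep the geometries and change only the level. On the geometries optimised at B3LYP-D3(BJ)/def2-SVP, the saddle point's and those of the minima on both sides, the barrier in electronic energy above the separated molecules in the gas phase comes to 3.6 kcal/mol at B3LYP-D3(BJ)/def2-SVP, 9.2 kcal/mol at B3LYP-D3(BJ)/def2-TZVP, 2.9 kcal/mol at PBE0-D3(BJ)/def2-SVP, 10.0 kcal/mol at ωB97X-D/6-311+G(d,p) and 10.1 kcal/mol at ωB97M-V/def2-TZVP.

You can also count each of these from the level that produced the geometries, taking one shift at a time. Set against B3LYP-D3(BJ)/def2-SVP, B3LYP-D3(BJ)/def2-TZVP//B3LYP-D3(BJ)/def2-SVP raises the barrier, counted from the separated molecules, by 5.6 kcal/mol; both barriers are in electronic energy in the gas phase. In the same way, set against B3LYP-D3(BJ)/def2-SVP, PBE0-D3(BJ)/def2-SVP//B3LYP-D3(BJ)/def2-SVP moves the barrier, counted from the separated molecules, by 0.7 kcal/mol: the two values count as about the same; both barriers are in electronic energy in the gas phase. Likewise, set against B3LYP-D3(BJ)/def2-SVP, ωB97X-D/6-311+G(d,p)//B3LYP-D3(BJ)/def2-SVP raises the barrier, counted from the separated molecules, by 6.4 kcal/mol; both barriers are in electronic energy in the gas phase.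

What about the surroundings of the molecules, treated as a continuum? Going from the gas phase to a conductor-like polarizable continuum model of acetonitrile at B3LYP-D3(BJ)/def2-SVP, in electronic energy, raises the barrier, counted from the separated molecules, by 4.0 kcal/mol. For the same solvent, going from the gas phase to the SMD (solvation model based on density) continuum model of acetonitrile at B3LYP-D3(BJ)/def2-SVP, in electronic energy, raises the barrier, counted from the separated molecules, by 3.5 kcal/mol. Then a second solvent enters: going from the gas phase to a conductor-like polarizable continuum model of toluene at B3LYP-D3(BJ)/def2-SVP, in electronic energy, raises the barrier, counted from the separated molecules, by 2.3 kcal/mol. For that solvent too, going from the gas phase to the SMD (solvation model based on density) continuum model of toluene at B3LYP-D3(BJ)/def2-SVP, in electronic energy, raises the barrier, counted from the separated molecules, by 1.8 kcal/mol.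

That leaves the question of where the step leads, which is to `COC(OC)C1=CCN(C)N1C(=O)C(F)(F)F`. The step has a reaction energy of -47.3 kcal/mol at B3LYP-D3(BJ)/def2-SVP in the gas phase, in electronic energy, between the minima at the two ends of the path. It also has a reaction energy of -48.1 kcal/mol at ωB97M-V/def2-TZVP//B3LYP-D3(BJ)/def2-SVP in the gas phase, in electronic energy, between the minima at the two ends of the path.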